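`C[NH:3][C:1]1(CO)[O:2][CH:5]1C`

Study notes, for later. What is drawn: C1 carries the methylamino nitrogen N3, a hydroxymethyl group and the ring oxygen O2, and C5 next to it carries a methyl group and one hydrogen. C1, O2 and C5 make a three-membered ring. The step: `C[NH:3][C:1]1(CO)[O:2][CH:5]1C>>C[NH:3][CH:5](C)[C:1](CO)=[O:2]`. Reading the two sides, C5-N3 forms, C5-O2 breaks and N3-C1 breaks, so the nitrogen moves from C1 to C5. C1-O2 rises to a double bond, and the product has a ketone carbonyl at C1 with the hydroxymethyl group beside it.

The forecaster reasoned that the three-membered ring was the weak point. It argued that the lone pairs on N3 and O2 would push electron density toward the ring, and that C5-O2 would stretch first. The forecaster expected C5 to turn electron poor as it lost O2. N3 would then swing over to C5, and the forecaster thought N3-C1 would let go only after that. So C5-O2 should change before C5-N3. The path should then run in two stages: ring opening first, migration of the nitrogen second. The transition state should sit midway through the overall change. The forecaster judged that ring opening and lone-pair help would lower the cost, but that breaking a carbon-oxygen bond in a neutral molecule would still be demanding.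

Now along the path. For the energies from here on, unless something else is named, an energy here is an electronic energy at B3LYP-D3(BJ)/def2-SVP in the gas phase, and a barrier is counted from the minimum at the reactant end of the path. For the bonds, by bond order is meant the Wiberg bond order in the IAO basis. Three bonds to watch: C5-N3, C5-O2 and N3-C1. 1% into the stretch of the path in which the bonds change, the electronic energy at B3LYP-D3(BJ)/def2-SVP in the gas phase stands at 22.7 kcal/mol above the minimum at the reactant end of the path; C5-N3 is 2.44 Å long (bond order 0.03), C5-O2 is 1.68 Å long (0.82), N3-C1 is 1.42 Å long (1.04).

Where does the transition state lie? The transition state comes at 38% of the stretch of the path in which the bonds change. How high is that point? The calculation gives a barrier of 55.1 kcal/mol in electronic energy above the minimum at the reactant end of the path at ωB97M-V/def2-TZVP//B3LYP-D3(BJ)/def2-SVP in the gas phase. The path itself shows a barrier of 51.1 kcal/mol in electronic energy above the minimum at the reactant end of the path at B3LYP-D3(BJ)/def2-SVP in the gas phase. The blind forecast of 32.0 kcal/mol for the barrier in electronic energy above the minimum at the reactant end of the path at B3LYP-D3(BJ)/def2-SVP in the gas phase came out 19.1 kcal/mol too low. The blind forecast that the transition state would be central holds: the three forming and breaking bonds have made 46% of their change in bond order at the transition state, on average: by that measure (under 40% early, over 60% late) it is central; where it lies on the way, in per cent of the stretch, is another measure.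

Do the bonds change together or one after the other? Along the path C5-O2 changes before N3-C1. On the two bonds at C5, the blind forecast that C5-O2 would change before C5-N3 along the path stays open: the calculation does not settle it. The forecast that the path would run in two stages does not hold: along the path the bonds change in one stage.

Back to the same three bonds, C5-N3, C5-O2 and N3-C1. 100% into the stretch of the path in which the bonds change, the electronic energy at B3LYP-D3(BJ)/def2-SVP in the gas phase stands at 4.0 kcal/mol below the minimum at the reactant end of the path; C5-N3 is 1.46 Å long (bond order 0.97), C5-O2 is 2.40 Å long (0.06), N3-C1 is 2.15 Å long (0.13). At 100% of that stretch the path is not yet at its end: the energy there lies 14.0 kcal/mol above the minimum at the product end of the path. The step has a reaction energy in electronic energy between the minima at the two ends of the path at B3LYP-D3(BJ)/def2-SVP in the gas phase that comes to -18.0 kcal/mol.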